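The question is how high the barrier of the step `C=C[N:7]=[N+:9]=[N-:2].CC(=O)[C:4](C)=[CH2:5]>>C=C[N:7]1[N:9]=[N:2][C@@:4](C)(C(C)=O)[CH2:5]1` stands, and from what that height is counted.

In `C=C[N:7]=[N+:9]=[N-:2]` the chain N7, N9, N2 carries a vinyl group on N7, and N2 is its free end. In `[CH2:5]=[C:4](C)C(C)=O` the alkene carbon C4 bears a methyl group and an acetyl group, and C5 is a methylene end. Two bonds form, N7-C5 and N2-C4. C5-C4 drops to a single bond, and N7-N9 drops to a single bond. The product `C=CN1C[C@](C)(C(C)=O)N=N1` holds a ring of five atoms.

As drawn, from left to right, this step is a 1,3-dipolar cycloaddition of an azide to an alkene.

The forecaster reasoned that the acetyl group on C4 would lower the empty orbital of the alkene and ease the addition. The forecaster reasoned that the methyl group on C4 would add a penalty at the carbon that would become quaternary. The forecaster judged the barrier from these two effects. The forecaster expected a clearly exothermic step because a carbon-carbon pi bond and an azide pi bond would become two bonds within a ring. It expected lost conjugation of the vinyl group to reduce the driving force, but that premise is mistaken: the vinyl group stays conjugated with the lone pair of N7, and the conjugation lost is that of C5-C4 with the acetyl group.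

For the energies below, unless the sentence names something else, read every energy as electronic energy at ωB97M-V/def2-TZVP on geometries from B3LYP-D3(BJ)/def2-SVP in the gas phase and every barrier as measured from the separated molecules. The calculation gives the saddle point an 18.6 kcal/mol barrier above the separated molecules, in electronic energy at ωB97M-V/def2-TZVP//B3LYP-D3(BJ)/def2-SVP in the gas phase. The blind forecast of 20.0 kcal/mol for the barrier in electronic energy above the separated molecules at ωB97M-V/def2-TZVP//B3LYP-D3(BJ)/def2-SVP in the gas phase came out 1.4 kcal/mol too high, which counts as a hit.

The count can also start from the complex of the two partners, the minimum at the reactant end of the path. From that minimum the climb comes out as a 21.7 kcal/mol barrier above the complex of the two partners, in electronic energy at ωB97M-V/def2-TZVP//B3LYP-D3(BJ)/def2-SVP in the gas phase. The distance between the two zeros can also be read at the level of the geometries themselves. Counted from the complex of the two partners the barrier in electronic energy at B3LYP-D3(BJ)/def2-SVP in the gas phase is 5.7 kcal/mol higher than counted from the separated molecules. One caution: in a basis of this size each partner borrows the other's basis functions once the two are close, which lowers the complex and the transition state by a few kcal/mol against the separated molecules (basis-set superposition).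

The next question is what a change of level does to the same structures. On the geometries optimised at B3LYP-D3(BJ)/def2-SVP, the saddle point's and those of the minima on both sides, the barrier in electronic energy above the separated molecules in the gas phase comes to 11.9 kcal/mol at B3LYP-D3(BJ)/def2-SVP, 11.6 kcal/mol at PBE0-D3(BJ)/def2-SVP, 16.1 kcal/mol at ωB97X-D/def2-SVP and 18.6 kcal/mol at ωB97M-V/def2-TZVP. Two comparisons with the level of the geometries remain. Set against B3LYP-D3(BJ)/def2-SVP, PBE0-D3(BJ)/def2-SVP//B3LYP-D3(BJ)/def2-SVP moves the barrier, counted from the separated molecules, by 0.3 kcal/mol: the two values count as about the same; both barriers are in electronic energy in the gas phase. The second comparison concerns the other double-zeta level. Set against B3LYP-D3(BJ)/def2-SVP, ωB97X-D/def2-SVP//B3LYP-D3(BJ)/def2-SVP raises the barrier, counted from the separated molecules, by 4.2 kcal/mol; both barriers are in electronic energy in the gas phase.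

What remains is where the step leads, which is the ring of the product. The path shows a reaction energy that comes to -20.9 kcal/mol between the minima at the two ends of the path, in electronic energy at B3LYP-D3(BJ)/def2-SVP in the gas phase. The calculation adds a reaction energy that comes to -25.8 kcal/mol between the minima at the two ends of the path, in electronic energy at ωB97M-V/def2-TZVP//B3LYP-D3(BJ)/def2-SVP in the gas phase. The step also has a reaction energy that comes to -32.2 kcal/mol between the separate, relaxed molecules of the two sides, in electronic energy at ωB97M-V/def2-TZVP//B3LYP-D3(BJ)/def2-SVP in the gas phase. The blind forecast of -26.0 kcal/mol for the reaction energy in electronic energy between the separate, relaxed molecules of the two sides at ωB97M-V/def2-TZVP//B3LYP-D3(BJ)/def2-SVP in the gas phase came out 6.2 kcal/mol too high.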